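`COc1ccc([C:2]2=[C:4](C(F)(F)F)[CH2:6][C:9](=[O:7])[CH2:1]2)cc1`

A para-methoxyphenyl group sits on C2 and a trifluoromethyl group on C4, and these two carbons share the double bond of the ring in the reaction as drawn: `COc1ccc([C:2]2=[C:4](C(F)(F)F)[CH2:6][C:9](=[O:7])[CH2:1]2)cc1>>COc1ccc([C:2]([C:4](C(F)(F)F)=[CH2:6])=[CH2:1])cc1.[C-:9]#[O+:7]`.

As drawn, from left to right, this step is a cheletropic loss of carbon monoxide from a cyclic ketone to a diene.

What is the starting molecule? The reactant `COc1ccc([C:2]2=[C:4](C(F)(F)F)[CH2:6][C:9](=[O:7])[CH2:1]2)cc1` is a cyclic ketone whose ring has five carbon atoms, one carbon-carbon double bond among them. Going round the ring from the carbonyl carbon C9, the atoms run C6, C4, C2, C1 and back to C9. C9 bears O7 as its carbonyl oxygen. C6 and C1 are methylene groups with two hydrogens each, and they flank C9. C2 and C4 carry no hydrogen. The two methylene groups therefore differ in their neighbours: C1 is bonded to the carbon with the aryl group, C6 to the carbon with the trifluoromethyl group.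

Which bonds break? Two: C6-C9 and C1-C9, the two ring bonds of the carbonyl carbon. C9 departs with O7 as carbon monoxide `[C-:9]#[O+:7]`. C9-O7 rises to a triple bond, drawn with a formal negative charge on C9 and a formal positive charge on O7. No new bond forms between atoms that were apart in the reactant.

What becomes of the other four carbons? They remain a chain, C1, C2, C4, C6. C6-C4 rises to a double bond, C2-C1 rises to a double bond, and C4-C2 drops to a single bond. The diene `[CH2:1]=[C:2]([C:4](=[CH2:6])C(F)(F)F)c1ccc(OC)cc1` has C1 and C6 as new methylene ends.

B3LYP-D3(BJ)/def2-SVP, gas phase, for energies, geometries and harmonic frequencies alike; in this class one molecule passes through the saddle point, and both barriers count from the reactant at its lowest located minimum.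

Zero-point energy is what a molecule's vibrations keep at absolute zero; a barrier takes in its change from starting point to saddle point.

This reaction's barrier: 56.3 kcal/mol in electronic energy, 53.9 kcal/mol with zero-point energy; the correction is -2.4 kcal/mol.

383 reactions counted for the class: a median correction of -2.5 kcal/mol, four in five between -2.8 kcal/mol and -2.3 kcal/mol.

A margin of 0.3 kcal/mol around the electronic barrier less 2.5 kcal/mol took in at least four in five of these reactions: keep it for a further reaction.

Here: 56.3 kcal/mol less 2.5 kcal/mol leaves 53.8 kcal/mol, against 53.9 kcal/mol computed: 0.1 kcal/mol apart, inside the margin.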